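At the outset only the drawing can be trusted, and it is the drawing that has to be questioned first. The reaction as drawn is `Brc1ccc([C@@H:8]2[CH2:7][C@H:11]3[CH:6]=[CH:5][C@@H:2]2[CH:10]=[CH:1]3)cc1>>Brc1ccc([CH:8]=[CH2:7])cc1.[cH:11]1[cH:6][cH:5][cH:2][cH:10][cH:1]1`. The step drawn here, read from left to right, is a retro-Diels-Alder loss of an alkene from a bicyclooctadiene to an arene.

What can be vouched for from the structures? C8 carries the bromophenyl group and one hydrogen. Its neighbour C7 is a methylene carbon. C7 is bonded to the bridgehead C11, and C8 is bonded to the bridgehead C2. Two further bridges run between C2 and C11, each made of two carbons joined by a double bond: C5 and C6 in one, C10 and C1 in the other.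

What has to happen can be read off as well. C11-C7 and C2-C8 break. Two bonds go, and none forms. C8-C7 rises to a double bond, and the bromophenyl group stays on C8 in `[CH2:7]=[CH:8]c1ccc(Br)cc1`. The atoms C11, C6, C5, C2, C10 and C1 stay joined in one ring and end up as `[cH:11]1[cH:6][cH:5][cH:2][cH:10][cH:1]1`. The two breaking bonds also differ in what they reach: C2-C8 ends at the carbon with the aryl group, C11-C7 at the methylene carbon.

The drawing can say nothing more, and any number needs its terms stated. Here energies are given in electronic energy at B3LYP-D3(BJ)/def2-SVP in the gas phase, unless something else is named, and a barrier is counted from the minimum at the reactant end of the path. Likewise, the bond orders are of Wiberg's kind, in the IAO basis and the charges are IAO charges.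

A careful reader then has four things to ask. How high is the barrier? Where along the path does the transition state lie? Do C11-C7 and C2-C8 change together, or one after the other? And in how many stages does the path run?

The thing to look at on the way up is the pair of breaking bonds, along with the energy. In the calculation, at 25% of the stretch of the path in which the bonds change the electronic energy at B3LYP-D3(BJ)/def2-SVP in the gas phase is 17.6 kcal/mol above the minimum at the reactant end of the path, with C11-C7 at 1.71 Å (bond order 0.83), C2-C8 at 2.08 Å (0.61).

Now the summit has to be located. The transition state lies at 46% of the stretch of the path in which the bonds change, and judged by how far the bond changes have come, the transition state is central.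

How high is that summit? The calculation finds a 23.3 kcal/mol barrier in electronic energy above the minimum at the reactant end of the path at B3LYP-D3(BJ)/def2-SVP in the gas phase for this step. For the same saddle point it also finds a 31.7 kcal/mol barrier in electronic energy above the minimum at the reactant end of the path at ωB97M-V/def2-TZVP//B3LYP-D3(BJ)/def2-SVP in the gas phase.

Which of the two breaking bonds has come further at the top? C2-C8 is further along than C11-C7 at the transition state.

That describes one point alone, and a sceptic wants the whole stretch. Where does each bond pass the midpoint of its change? C2-C8 reaches half of its change at 38% of the stretch of the path in which the bonds change, and C11-C7 reaches half of its change at 52% of that stretch.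

The question of stages remains. The path runs in one stage.

What is left to inspect lies on the far side of the summit, where the same two bonds and the energy can be checked once more. In the calculation, at 98% of the stretch of the path in which the bonds change the electronic energy at B3LYP-D3(BJ)/def2-SVP in the gas phase is 0.8 kcal/mol above the minimum at the reactant end of the path, with C11-C7 at 2.52 Å (bond order 0.07), C2-C8 at 2.71 Å (0.04). At 98% of that stretch the path is not yet at its end: the energy there lies 14.8 kcal/mol above the minimum at the product end of the path. The step has a reaction energy in electronic energy between the minima at the two ends of the path at B3LYP-D3(BJ)/def2-SVP in the gas phase that comes to -14.0 kcal/mol.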